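`Br[C:6]([CH:7]=[CH2:3])=[CH2:9].c1ccc(CC[CH:5]=[O:8])cc1`

Let us draw the ring of six atoms in which the bonds change: C3, C7, C6, C9, C5 and O8, as in `Br[C:6]([CH:7]=[CH2:3])=[CH2:9].c1ccc(CC[CH:5]=[O:8])cc1>>Br[C:6]1=[CH:7][CH2:3][O:8][C@H:5](CCc2ccccc2)[CH2:9]1`. Walking round it on the board, C3 is bonded to C7, C7 to C6 and C6 to C9. Those four carbons belong to the diene, `[CH2:3]=[CH:7][C:6](=[CH2:9])Br`, with bromine on C6. The remaining two atoms, C5 and O8, are the carbonyl pair of the aldehyde, `O=CCCc1ccccc1`.

Two bonds form, C9-C5 and C3-O8, and that closes the ring. Inside it, C6-C7 rises to a double bond, while C9-C6, C7-C3 and C5-O8 each drop to a single bond. The reacting atoms pass through an endo transition state in both reactions.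

Now the one change. We keep the diene and replace the aldehyde with `[O:8]=[CH:5]CF`. In the benzyl member, C5 carries a two-carbon chain ending in a phenyl ring. In the fluoro member, C5 carries a fluoromethyl group, with the fluorine on the carbon next to C5. The change therefore sits directly on an atom that gains a bond.

What does this do to the barrier? And what happens to each new bond at the transition state? We need our convention on the board before any energy: unless the sentence names something else, read every energy as electronic energy at ωB97M-V/def2-TZVP on geometries from B3LYP-D3(BJ)/def2-SVP in the gas phase and every barrier as measured from the separated molecules. In the calculation, from the benzyl member to the fluoro member the barrier in electronic energy above the separated molecules at ωB97M-V/def2-TZVP//B3LYP-D3(BJ)/def2-SVP in the gas phase goes down by 3.9 kcal/mol, from 25.2 kcal/mol to 21.3 kcal/mol.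

Let us put the two saddle points side by side. The group stands on C5. The next bond to ask about is C9-C5, the new bond at that atom. Comparing the optimised structures, C9-C5 at the transition state of the fluoro member, 2.03 Å, is shorter than that bond at the transition state of the benzyl member, 2.09 Å.

We turn to the other end of the ring, where O8, the partner of C5 in the aldehyde, meets C3 of the diene. Here C3-O8 at the transition state of the fluoro member, 2.07 Å, is longer than that bond at the transition state of the benzyl member, 1.98 Å.

Distances are one measure, and bond orders are another, so we add a scale to the board: bond orders are Wiberg bond orders in the IAO basis, at B3LYP-D3(BJ)/def2-SVP. How far has each new bond come in the two members? Across the pair, the two members are about the same in the share of its change in bond order that C9-C5 has made and the share of its change in bond order that C3-O8 has made, all at the transition state. As for the place of the saddle point on the path, the transition state is central in both members.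

Where does each step end? The benzyl member comes to a reaction energy of -30.0 kcal/mol in electronic energy between the separate, relaxed molecules of the two sides at ωB97M-V/def2-TZVP//B3LYP-D3(BJ)/def2-SVP in the gas phase for the benzyl member. The fluoro member comes to a reaction energy of -31.0 kcal/mol in electronic energy between the separate, relaxed molecules of the two sides at ωB97M-V/def2-TZVP//B3LYP-D3(BJ)/def2-SVP in the gas phase for the fluoro member.

Does the C3-O8 distance at the transition state go along with the barrier here?

In this pair the lower barrier in electronic energy above the separated molecules at ωB97M-V/def2-TZVP//B3LYP-D3(BJ)/def2-SVP in the gas phase goes with the longer C3-O8 distance at the transition state.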